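The question is what the transition state of `Fc1c(F)c(F)c([N:2]=[N+:9]=[N-:1])c(F)c1F.C[C:8](C)=[CH2:6]>>C[C:8]1(C)[N:2](c2c(F)c(F)c(F)c(F)c2F)[N:9]=[N:1][CH2:6]1` looks like and how high its barrier stands.

The forecaster pictured a dipolar cycloaddition of an aryl azide to an electron-rich, unactivated alkene. It reasoned that the pentafluorophenyl group would lower the frontier orbitals of the azide. The main interaction should then run from the filled orbital of the alkene into the empty orbital of the azide. The forecaster expected the two methyl groups to raise that filled orbital and help this interaction. N1 should carry the largest coefficient in the empty orbital of the azide. The filled orbital of the alkene should be largest at C8, and the two methyl groups there were thought to carry any positive character best.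

The forecaster judged that the two new bonds should grow unevenly. N1-C6 was expected to be the more advanced of them, at the terminal carbon with the better orbital match. N2-C8 should trail, at the carbon with two methyl groups and the nitrogen with the aryl ring. The forecaster assumed that substitution at C8 and the loss of conjugation in the azide would add to the barrier. It expected the orbital match to keep that cost in check. With both forming bonds still long and the azide only partly bent, the transition state should lie early.

Now to the calculation. Partner A is `[N-:1]=[N+:9]=[N:2]c1c(F)c(F)c(F)c(F)c1F`, which bears N1, N2 and N9, and partner B is `[CH2:6]=[C:8](C)C`, which bears C6 and C8. The drawn structures fix what must change. The product holds a ring of five atoms: N2, N9, N1, C6 and C8. N1-C6 and N2-C8 are the two new bonds. C8-C6 drops to a single bond, and N2-N9 drops to a single bond as well. N2 keeps the pentafluorophenyl ring, C8 keeps both methyl groups, and C6 is the methylene end. Along the path the bonds change in one stage.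

The first thing to settle is the length of each forming bond at the saddle point. Starting with the terminal pair of atoms, the optimised structure has an N1-C6 distance of 2.02 Å at the transition state. The forecast of 2.20 Å for N1-C6 is 0.18 Å longer than the calculated value. The pair at the substituted end stands at an N2-C8 distance of 2.28 Å. The forecast of 2.50 Å for N2-C8 is 0.22 Å longer than the calculated value. For scale, the path ends with an N2-C8 distance of 1.49 Å at the product end of the path and an N1-C6 distance of 1.47 Å.

Bond orders give a second measure of progress. Charges are IAO charges and bond orders are Wiberg bond orders in the IAO basis, at B3LYP-D3(BJ)/def2-SVP. The two forming bonds carry a bond order of 0.43 for N1-C6 at the transition state and a bond order of 0.25 for N2-C8. The three bonds already present in the partners stand at a bond order of 1.34 for N2-N9, a bond order of 1.48 for C8-C6 and a bond order of 2.07 for N1-N9. In terms of progress, N1-C6 stands at 43% of its change in bond order, and N2-C8 stands at 28% of its change in bond order. The two forming bonds have made 35% of their change in bond order on average. The blind forecast that the transition state would be early holds: the transition state is early.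

The last question is energy. Unless something else is named, an energy here is an electronic energy at ωB97M-V/def2-TZVP on geometries from B3LYP-D3(BJ)/def2-SVP in the gas phase, and a barrier is counted from the complex of the two partners. Across the whole path the calculation gives a -25.8 kcal/mol reaction energy in electronic energy between the minima at the two ends of the path at ωB97M-V/def2-TZVP//B3LYP-D3(BJ)/def2-SVP in the gas phase. Next comes the effect of a surrounding medium. Going from the gas phase to the SMD (solvation model based on density) continuum model of acetonitrile at B3LYP-D3(BJ)/def2-SVP, in electronic energy, moves the barrier, counted from the separated molecules, by 0.7 kcal/mol, which counts as about the same. Going from the gas phase to the SMD (solvation model based on density) continuum model of toluene at B3LYP-D3(BJ)/def2-SVP, in electronic energy, moves the barrier, counted from the separated molecules, by 0.8 kcal/mol, which counts as about the same. For the barrier itself, on the geometries optimised at B3LYP-D3(BJ)/def2-SVP, the saddle point's and those of the minima on both sides, the barrier in electronic energy above the complex of the two partners in the gas phase comes to 19.1 kcal/mol at B3LYP-D3(BJ)/def2-SVP, 16.2 kcal/mol at B3LYP/6-31G(d), 16.6 kcal/mol at B3LYP-D3(BJ)/6-31G(d), 23.6 kcal/mol at ωB97X-D/6-311+G(d,p) and 23.8 kcal/mol at ωB97M-V/def2-TZVP. The blind forecast of 19.0 kcal/mol for the barrier in electronic energy above the complex of the two partners at ωB97M-V/def2-TZVP//B3LYP-D3(BJ)/def2-SVP in the gas phase lies 4.8 kcal/mol under the calculated value.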